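The question: how high is the barrier of the step `C/[N:5]=[CH:8]/[C:2](CC#N)=[CH:6]\[O:3][SiH:7](C)C>>C[N:5](/[CH:8]=[C:2](/CC#N)[CH:6]=[O:3])[SiH:7](C)C`, and what does its transition state look like? The forecaster could see the two structures, the bonds that change, the level, the medium and what was asked; it could see no number of the calculation. The structures can be read directly. On the left, Si7 carries a hydrogen and two methyl groups and is bonded to O3. O3 is bonded to C6, C6 is double-bonded to C2, C2 is bonded to C8, and C8 is double-bonded to N5, which carries a methyl group. C2 also bears a cyanomethyl group. On the right, Si7 is bonded to N5, O3 is a carbonyl oxygen on C6, and the carbon-carbon double bond lies between C2 and C8. So N5-Si7 forms and O3-Si7 breaks; C8-C2 rises to a double bond, C6-O3 rises to a double bond, N5-C8 drops to a single bond and C2-C6 drops to a single bond.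

The step drawn here, read from left to right, is a 1,5-shift of a silyl group from oxygen to nitrogen.

The forecaster pictured silicon passing from O3 to N5 in a cyclic arrangement of Si7, O3, C6, C2, C8 and N5. Silicon should be transiently pentacoordinate there, held by both heteroatoms. The forecaster assumed that this cyclic path would be geometrically comfortable. It argued that silicon would have to stretch its strong bond to oxygen as the lone pair on N5 approached, and mistakenly took that lone pair to be poorly oriented, though in this E imine it points towards silicon in the cyclic arrangement. The barrier was expected to reflect that cost. The forecaster judged the silicon-oxygen bond to be stronger than the silicon-nitrogen bond replacing it. It expected conjugation from the nitrogen lone pair through C8 and C2 into the carbonyl at C6 to compensate roughly for that difference. The forecaster concluded that the two sides would lie close in energy, so the transition state should be central with silicon between the two donors. Both silicon contacts should be stretched at that point, in roughly even measure. O3-Si7 would have lengthened beyond a normal single bond, and N5-Si7 would still exceed its final length.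

The energy comes next. Barriers are counted from the reactant at its lowest located minimum; unless something else is named they are given in electronic energy, in the gas phase, at ωB97M-V/def2-TZVP//B3LYP-D3(BJ)/def2-SVP. The step carries a reaction energy in electronic energy between the separate, relaxed molecules of the two sides at ωB97M-V/def2-TZVP//B3LYP-D3(BJ)/def2-SVP in the gas phase that comes to 5.0 kcal/mol. For the climb, the calculation gives a 9.6 kcal/mol barrier in electronic energy above the reactant at its lowest located minimum at ωB97M-V/def2-TZVP//B3LYP-D3(BJ)/def2-SVP in the gas phase. The blind forecast of 24.0 kcal/mol for the barrier in electronic energy above the reactant at its lowest located minimum at ωB97M-V/def2-TZVP//B3LYP-D3(BJ)/def2-SVP in the gas phase was 14.4 kcal/mol too high.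

The optimised saddle point has a single imaginary frequency of 101i cm-1. On the oxygen side, the path starts with an O3-Si7 distance of 1.72 Å at the reactant end of the path, and the saddle point then has an O3-Si7 distance of 1.87 Å at the transition state. The forecast of 1.98 Å for O3-Si7 was 0.11 Å too long, which counts as a hit. On the nitrogen side, the saddle point has an N5-Si7 distance of 2.05 Å. The forecast of 2.12 Å for N5-Si7 was 0.07 Å too long, which counts as a hit. The finished bond comes to an N5-Si7 distance of 1.84 Å at the product end of the path.

To judge how far the bonds have come, a measure is needed: bond orders are Wiberg bond orders in the IAO basis and charges are IAO charges, at B3LYP-D3(BJ)/def2-SVP. The two silicon contacts appear as N5-Si7 with a bond order of 0.48 at the transition state and O3-Si7 with a bond order of 0.49. Among the bonds drawn double only on the right, the saddle point has C8-C2 with a bond order of 1.23 and C6-O3 with a bond order of 1.34. Among those drawn double only on the left, it has N5-C8 with a bond order of 1.63 and C2-C6 with a bond order of 1.47.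

The charges can be taken atom by atom. Oxygen starts as O3 with a charge of -0.53 e at the reactant end of the path and then appears as O3 with a charge of -0.48 e at the transition state. Silicon starts as Si7 with a charge of 1.15 e at the reactant end of the path and then appears as Si7 with a charge of 1.09 e at the transition state. Nitrogen starts as N5 with a charge of -0.26 e at the reactant end of the path and then appears as N5 with a charge of -0.26 e at the transition state.

In the motion across the saddle point, N5-Si7 makes up 63% of the stretching of the two forming and breaking bonds in the imaginary mode, and O3-Si7 makes up 37% of the stretching of the two forming and breaking bonds in the imaginary mode. N5-Si7 stands at 61% of its change in bond order at the transition state, and O3-Si7 stands at 36% of its change in bond order. N5-Si7 is further along than O3-Si7 at the transition state. On average the two forming and breaking bonds stand at 48% of their change in bond order at the transition state. The blind forecast that the transition state would be central holds: the saddle point is central.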